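Bonds to make, read off `CS[c:1]1o[cH:5][cH:9][cH:6]1.N#C[C:7]#[C:2]C#N>>CS[C@@:1]12O[C@@H:5]([CH:9]=[CH:6]1)[C:2](C#N)=[C:7]2C#N`: C1-C7 and C5-C2, and nothing gets broken outright. The step drawn here, read from left to right, is a Diels-Alder reaction with an alkyne as the dienophile.

The diene is `CS[c:1]1o[cH:5][cH:9][cH:6]1`, a furan with a methylsulfanyl group on C1. Its five-membered ring runs from C1 through the ring oxygen to C5, then on to C9 and C6 and back to C1. Drawn as a furan, it has its double bonds at C1-C6 and C9-C5, with the single bond C6-C9 between them. C1 and C5 both sit next to the ring oxygen, and they are the ends of the diene. C1 carries the sulfur and no hydrogen, while C5, C6 and C9 carry one hydrogen each.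

The dienophile is `N#C[C:7]#[C:2]C#N`, dicyanoacetylene. C7 and C2 share the triple bond and each carries one cyano group, so the alkyne has no hydrogen.

C1 bonds to C7 and C5 bonds to C2. C1-C6 drops to a single bond, C9-C5 drops to a single bond, and C6-C9 rises to a double bond. C7-C2 drops to a double bond. At the saddle point the reacting atoms form a ring of six atoms.

The product is `CS[C@@:1]12O[C@@H:5]([CH:9]=[CH:6]1)[C:2](C#N)=[C:7]2C#N`. New in it is a six-membered carbon ring with the oxygen as a bridge between C1 and C5. C1 bears the methylsulfanyl group at one bridgehead, C5 bears its hydrogen at the other, and the two cyano groups stand on the new C7-C2 double bond.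

The geometries come from B3LYP-D3(BJ)/def2-SVP; the barriers, electronic energies in the gas phase, count from the separated molecules. -9.7 kcal/mol: by so much this step's barrier moves from B3LYP/def2-SVP, 19.5 kcal/mol, to B3LYP-D3(BJ)/def2-SVP, 9.8 kcal/mol. For that change the class's median is -8.5 kcal/mol over 78 steps computed alike; eight of ten lie between -9.8 kcal/mol and -7.3 kcal/mol; this step lies inside that span. A next step of this class computed alike: its barrier at B3LYP/def2-SVP plus the class's median, give or take 1.3 kcal/mol, is what to expect at B3LYP-D3(BJ)/def2-SVP: it held in eight of ten or more of these steps. This step's own sum, 11.0 kcal/mol, misses its barrier at B3LYP-D3(BJ)/def2-SVP by 1.2 kcal/mol: within the allowance; taken as it is, the barrier at B3LYP/def2-SVP misses that at B3LYP-D3(BJ)/def2-SVP by 9.7 kcal/mol; this step is itself among the 78 steps counted.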